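Student: What happens to the atoms in `[H]/[N:8]=[C:6](\N)[C:5]1(O)[N:4]=[N:1]1>>N[c:6]1[nH:8][n:4][n:1][c:5]1O`, and how high is the climb?

Tutor: Let us begin with what the drawing gives you. The reactant holds a three-membered ring of one carbon and two nitrogens. C5 is the ring carbon and carries a hydroxyl group, and a double bond joins N4 to N1. Next to C5 sits C6, which bears an amino group and a double bond to N8, and N8 carries a hydrogen. The product holds a five-membered ring of two carbons and three nitrogens, with the amino group and the hydroxyl group still on its carbons. Comparing the two drawings, the new bond N8-N4 forms and C5-N4 breaks.

Now for what one could expect from these structures. The forecaster reasoned that C5-N4 would be the weakest link of the small ring. It reasoned that stretching this bond would cost little and would leave N4 open to capture by the lone pair on N8. The forecaster concluded that C5-N4 would change before N8-N4. That order should give a path in two stages, with the ring bond lengthening up to the transition state and N8-N4 closing in a separate phase. The forecaster expected a strongly downhill reaction, and it inferred an early transition state with N8 still distant from N4. The barrier should come largely from the cost of loosening that ring bond.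

Now we follow the path from the reactant end, with two conventions to settle. Barriers are counted from the minimum at the reactant end of the path; unless something else is named they are given in electronic energy, in the gas phase, at B3LYP-D3(BJ)/def2-SVP. Also, charges are IAO charges and bond orders are Wiberg bond orders in the IAO basis.

Where does the transition state lie? The transition state comes at 73% of the stretch of the path in which the bonds change. The two bonds to watch there are N8-N4 and C5-N4: 73% into the stretch of the path in which the bonds change, the electronic energy at B3LYP-D3(BJ)/def2-SVP in the gas phase stands at 81.3 kcal/mol above the minimum at the reactant end of the path; N8-N4 is 1.42 Å long (bond order 1.03), C5-N4 is 1.80 Å long (0.48). The blind forecast that the transition state would be early does not hold: judged by how far the bond changes have come at the transition state, 65% on average (under 40% early, over 60% late), the transition state is late; the per cent of the stretch says where it lies on the way, which is another measure.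

Do N8-N4 and C5-N4 change in one go or one after the other? The blind forecast that C5-N4 would change before N8-N4 along the path does not hold: along the path C5-N4 lags behind N8-N4. On the stretch itself, N8-N4 is half changed at 37% of the stretch of the path in which the bonds change, while C5-N4 is half changed at 73% of that stretch. For the shape of the path, the blind forecast that the path would run in two stages does not hold: the path has a single stage.

How high is the summit? The calculation gives a barrier in electronic energy above the minimum at the reactant end of the path at ωB97M-V/def2-TZVP//B3LYP-D3(BJ)/def2-SVP in the gas phase that comes to 84.5 kcal/mol. Beside it stands a barrier in electronic energy above the minimum at the reactant end of the path at B3LYP-D3(BJ)/def2-SVP in the gas phase that comes to 81.3 kcal/mol. The blind forecast of 24.0 kcal/mol for the barrier in electronic energy above the minimum at the reactant end of the path at B3LYP-D3(BJ)/def2-SVP in the gas phase was 57.3 kcal/mol too low.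

Now look again at N8-N4 and C5-N4: 96% into the stretch of the path in which the bonds change, the electronic energy at B3LYP-D3(BJ)/def2-SVP in the gas phase stands at 59.5 kcal/mol above the minimum at the reactant end of the path; N8-N4 is 1.37 Å long (bond order 1.18), C5-N4 is 2.02 Å long (0.10). The point at 96% of that stretch is not the path's end: its energy stands 86.8 kcal/mol above the minimum at the product end of the path. The step has a reaction energy in electronic energy between the minima at the two ends of the path at B3LYP-D3(BJ)/def2-SVP in the gas phase that comes to -27.3 kcal/mol.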